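Start with the bonds that have to be made and broken, and read them off the drawn reaction: `Clc1ccc([N:8]=[N+:4]=[N-:5])cc1.C/[CH:2]=[CH:1]\[N+](=O)[O-]>>C[C@@H:2]1[N:5]=[N:4][N:8](c2ccc(Cl)cc2)[C@@H:1]1[N+](=O)[O-]`. N8-C1 forms and N5-C2 forms in the same step. No bond breaks outright, yet C1-C2 drops to a single bond and N8-N4 drops to a single bond. Count round the product, `C[C@@H:2]1[N:5]=[N:4][N:8](c2ccc(Cl)cc2)[C@@H:1]1[N+](=O)[O-]`: N8, N4, N5, C2 and C1 make a ring of five atoms.

Who are the partners? The azide `Clc1ccc([N:8]=[N+:4]=[N-:5])cc1` offers N8, which carries the chlorophenyl ring, and N5, the terminal nitrogen, with N4 between them. The nitroalkene `C/[CH:2]=[CH:1]\[N+](=O)[O-]` offers C1, which carries the nitro group, and C2, which carries the methyl group. Do you see the catch? Two nitrogen ends can meet two carbon ends in two ways.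

Swap the pairing and you get a second reaction: `Clc1ccc([N:8]=[N+:4]=[N-:5])cc1.C/[CH:2]=[CH:1]\[N+](=O)[O-]>>C[C@@H:2]1[N:8](c2ccc(Cl)cc2)[N:4]=[N:5][C@@H:1]1[N+](=O)[O-]`. Here N8-C2 forms and N5-C1 forms, and C2-C1 and N8-N4 each drop to a single bond, giving `C[C@H]1[C@@H]([N+](=O)[O-])N=NN1c1ccc(Cl)cc1`. Each pairing makes two carbon-nitrogen bonds and a ring of five atoms.

So you have a fork. The pairing of C1 with N8 goes by the name nitro-bearing carbon at substituted nitrogen, and the pairing of C1 with N5 goes by the name nitro-bearing carbon at terminal nitrogen. Two questions stand open. How high is each barrier? And on each path, how far has each of the two new bonds come at the transition state?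

Take the nitro-bearing carbon at substituted nitrogen path. At its transition state the reacting atoms form a ring of five atoms. How far apart are the atoms that are about to bond? The optimised structure has 2.17 Å for N8-C1 and 1.98 Å for N5-C2 at the transition state of the nitro-bearing carbon at substituted nitrogen path. A word on terms before you compare the two bonds: bond orders are Wiberg bond orders in the IAO basis, at B3LYP-D3(BJ)/def2-SVP. Which of the new bonds has come further? At the transition state of the nitro-bearing carbon at substituted nitrogen path, N8-C1 is less advanced than N5-C2.

Now walk the same road on the nitro-bearing carbon at terminal nitrogen path. The saddle point there shows 2.10 Å for N8-C2 and 2.13 Å for N5-C1 at the transition state of the nitro-bearing carbon at terminal nitrogen path. Same question, then: which new bond has come further? At the transition state of the nitro-bearing carbon at terminal nitrogen path, N8-C2 and N5-C1 are about equally far along.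

Time for the energies, and with them the convention: what follows is electronic energy at ωB97M-V/def2-TZVP on geometries from B3LYP-D3(BJ)/def2-SVP in the gas phase, with each barrier counted from the separated molecules, wherever nothing else is named. How high do the two paths reach? The barrier in electronic energy above the separated molecules at ωB97M-V/def2-TZVP//B3LYP-D3(BJ)/def2-SVP in the gas phase on the nitro-bearing carbon at substituted nitrogen path, 18.4 kcal/mol, and that on the nitro-bearing carbon at terminal nitrogen path, 17.4 kcal/mol, are about the same. Look at that gap on its own: the barrier in electronic energy above the separated molecules at ωB97M-V/def2-TZVP//B3LYP-D3(BJ)/def2-SVP in the gas phase of the nitro-bearing carbon at terminal nitrogen path and that of the nitro-bearing carbon at substituted nitrogen path lie 0.9 kcal/mol apart, which counts as about the same. For the verdict, then, the nitro-bearing carbon at terminal nitrogen path and the nitro-bearing carbon at substituted nitrogen path lie too close to name a winner.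

What does set the two transition states apart? Start with how far each has travelled along its bonds. The mean share of their change in bond order that the two forming bonds have made at the transition state of the nitro-bearing carbon at substituted nitrogen path, 38%, and that at the transition state of the nitro-bearing carbon at terminal nitrogen path, 37%, are about the same. Where do they stand on their paths? The transition state is early in both paths. And how even is the work of the two new bonds? The synchronicity at the transition state of the nitro-bearing carbon at terminal nitrogen path, 0.96, is larger than that at the transition state of the nitro-bearing carbon at substituted nitrogen path, 0.79.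

Now look back at the two products. In `C[C@@H:2]1[N:5]=[N:4][N:8](c2ccc(Cl)cc2)[C@@H:1]1[N+](=O)[O-]` C1 is bonded to N8 and C2 to N5, while in `C[C@H:2]1[C@@H:1]([N+](=O)[O-])[N:5]=[N:4][N:8]1c1ccc(Cl)cc1` C2 is bonded to N8 and C1 to N5. What does each ring give back, counted from the separate molecules? The reaction energy in electronic energy between the separate, relaxed molecules of the two sides at ωB97M-V/def2-TZVP//B3LYP-D3(BJ)/def2-SVP in the gas phase on the nitro-bearing carbon at terminal nitrogen path, -28.4 kcal/mol, is higher than that on the nitro-bearing carbon at substituted nitrogen path, -33.7 kcal/mol. A final look at the barriers, and you can set this beside the pair you saw above: the barrier in electronic energy above the separated molecules at B3LYP-D3(BJ)/def2-SVP in the gas phase on the nitro-bearing carbon at substituted nitrogen path, 12.0 kcal/mol, and that on the nitro-bearing carbon at terminal nitrogen path, 12.2 kcal/mol, are about the same.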